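Let me look at what is drawn. The cyano member is `N#C/[CH:5]=[CH:3]/[CH:9]=[CH2:8].O=[N+]([O-])[C:4]#[C:7]C(F)(F)F>>N#C[C@@H:5]1[CH:3]=[CH:9][CH2:8][C:7](C(F)(F)F)=[C:4]1[N+](=O)[O-]`. The methyl member is `C/[CH:5]=[CH:3]/[CH:9]=[CH2:8].O=[N+]([O-])[C:4]#[C:7]C(F)(F)F>>C[C@H:5]1[CH:3]=[CH:9][CH2:8][C:7](C(F)(F)F)=[C:4]1[N+](=O)[O-]`. The alkyne is the same in both. C4 carries the nitro group. C7 carries the trifluoromethyl group. On the diene, C8 is a bare methylene end. C5, at the other end, carries the group I am varying: cyano in one member, methyl in the other. That group sits directly on an atom that gains a bond. Nothing else differs.

Now the bonds. C8-C7 forms. C5-C4 forms. I count a new six-membered ring in the product. C8-C9 drops to a single bond. C3-C5 drops to a single bond. C9-C3 rises to a double bond. C7-C4 starts as a triple bond and ends as a double bond.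

What should the group on C5 do? The forecaster reasoned that the alkyne was about as electron-deficient as an alkyne can be. It reasoned that the barrier would depend mainly on how readily the diene gave up electron density. A methyl group on the end of the diene should strengthen that donation. A cyano group should withdraw density, and it would pair an electron-poor diene with an electron-poor alkyne. The forecaster expected the methyl member to have the lower barrier. The forecaster guessed a size for the gap as well.

The setting, unless another is named: electronic energy, ωB97M-V/def2-TZVP//B3LYP-D3(BJ)/def2-SVP, the gas phase, with a barrier measured from the separated molecules. On the direction of the effect, the blind forecast that the methyl member would have the lower barrier holds: the barrier in electronic energy above the separated molecules at ωB97M-V/def2-TZVP//B3LYP-D3(BJ)/def2-SVP in the gas phase for the cyano member, 12.9 kcal/mol, is higher than that for the methyl member, 6.7 kcal/mol. In the calculation, the barrier in electronic energy above the separated molecules at ωB97M-V/def2-TZVP//B3LYP-D3(BJ)/def2-SVP in the gas phase of the cyano member lies 6.2 kcal/mol above that of the methyl member. On its size, the blind forecast of 4.0 kcal/mol for the gap by which the methyl member would lie below the other, both barriers taken in electronic energy above the separated molecules at ωB97M-V/def2-TZVP//B3LYP-D3(BJ)/def2-SVP in the gas phase, came out 2.2 kcal/mol too small.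

I move to the transition states. By bond order is meant the Wiberg bond order in the IAO basis, by charge the IAO charge, at B3LYP-D3(BJ)/def2-SVP. I take the two members side by side. The transition state is early in both members. The varied group stands on C5. The atom I ask about next is C5 itself. The charge on C5 at the transition state of the methyl member, -0.06 e, is more positive than that at the transition state of the cyano member, -0.15 e. Then I go to the other end of the diene, the methylene carbon. At C8, the charge on C8 at the transition state of the methyl member, -0.26 e, is more negative than that at the transition state of the cyano member, -0.23 e. Now the two forming bonds and the two alkyne carbons. The two members are about the same in the share of its change in bond order that C8-C7 has made, the share of its change in bond order that C5-C4 has made, the charge on C7 and the charge on C4, all at the transition state.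

Where does the step end? I look at the product side. The reaction energy in electronic energy between the separate, relaxed molecules of the two sides at ωB97M-V/def2-TZVP//B3LYP-D3(BJ)/def2-SVP in the gas phase for the methyl member, -85.5 kcal/mol, is lower than that for the cyano member, -77.4 kcal/mol. One last pair of barriers. The barrier in electronic energy above the separated molecules at B3LYP-D3(BJ)/def2-SVP in the gas phase for the cyano member, 7.1 kcal/mol, is higher than that for the methyl member, -0.1 kcal/mol.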